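Notes for later, on what "the barrier" means for this step.

The bonds to track in `COC(=O)[C@:6]12[C@@H](OC(C)=O)C[C@H:5]([CH:9]=[CH:2]1)[O:4][C:8]2=O>>COC(=O)[C:6]1=[CH:2][CH:9]=[CH:5]C[C@@H]1OC(C)=O.O=[C:8]=[O:4]`: C6-C8 and C5-O4 break, and the drawing joins no pair of atoms that were unbonded. As drawn, from left to right, this step is a retro-Diels-Alder loss of carbon dioxide from the bicyclic adduct of a 2-pyrone and an alkene.

Reading the reactant: C6 carries the ester group, and the ring carbon next to it carries the acetoxy group. O4 and C8 form the bridge between C5 and C6, with a carbonyl oxygen on C8. Both breaking bonds tie that bridge to the carbon ring. The remaining changes can be read off the two sides of the drawing. C6-C2 rises to a double bond, C9-C5 rises to a double bond, and C2-C9 drops to a single bond. O4-C8 rises to a double bond. The carbon ring of `COC(=O)C1=CC=CC[C@@H]1OC(C)=O` has six members, and `O=C=O` leaves as a separate molecule.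

Open questions for me: how high is the saddle point? From which minimum is it counted? How far does the number move with the level, and how far with the medium?

What follows is electronic energy at ωB97M-V/def2-TZVP on geometries from B3LYP-D3(BJ)/def2-SVP in the gas phase wherever nothing else is named, with each barrier counted from the reactant at its lowest located minimum. For this saddle point the calculation has a barrier of 35.7 kcal/mol in electronic energy above the reactant at its lowest located minimum at ωB97M-V/def2-TZVP//B3LYP-D3(BJ)/def2-SVP in the gas phase.

Now the starting point. One molecule goes in, so the count starts from that molecule. The path itself also has a minimum to count from, and there the calculation has a barrier of 35.7 kcal/mol in electronic energy above the minimum at the reactant end of the path at ωB97M-V/def2-TZVP//B3LYP-D3(BJ)/def2-SVP in the gas phase.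

Next, the level, with the structures left alone. Keeping the structures of the saddle point and of the minima on both sides as B3LYP-D3(BJ)/def2-SVP gave them, the barrier in electronic energy above the reactant at its lowest located minimum in the gas phase is 29.2 kcal/mol at B3LYP-D3(BJ)/def2-SVP, 29.0 kcal/mol at B3LYP-D3(BJ)/6-31G(d), 32.6 kcal/mol at PBE0-D3(BJ)/def2-TZVP, 36.1 kcal/mol at ωB97X-D/def2-SVP and 35.7 kcal/mol at ωB97M-V/def2-TZVP.

Each shift is worth writing down against the level that made the geometries. Only the basis set differs in the first comparison, and in electronic energy in the gas phase, the change from B3LYP-D3(BJ)/def2-SVP to B3LYP-D3(BJ)/6-31G(d)//B3LYP-D3(BJ)/def2-SVP moves the barrier, counted from the reactant at its lowest located minimum, by 0.2 kcal/mol, which counts as about the same. Changing functional and basis set both brings the next one: in electronic energy in the gas phase, the change from B3LYP-D3(BJ)/def2-SVP to PBE0-D3(BJ)/def2-TZVP//B3LYP-D3(BJ)/def2-SVP raises the barrier, counted from the reactant at its lowest located minimum, by 3.4 kcal/mol. Keeping the basis set and changing the functional, in electronic energy in the gas phase, the change from B3LYP-D3(BJ)/def2-SVP to ωB97X-D/def2-SVP//B3LYP-D3(BJ)/def2-SVP raises the barrier, counted from the reactant at its lowest located minimum, by 6.9 kcal/mol.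

The medium comes last: two solvents, each under two continuum models. For the first solvent, going from the gas phase to a conductor-like polarizable continuum model of acetonitrile at B3LYP-D3(BJ)/def2-SVP, in electronic energy, lowers the barrier, counted from the reactant at its lowest located minimum, by 1.7 kcal/mol. With the second model of it, going from the gas phase to the SMD (solvation model based on density) continuum model of acetonitrile at B3LYP-D3(BJ)/def2-SVP, in electronic energy, lowers the barrier, counted from the reactant at its lowest located minimum, by 1.4 kcal/mol. Turning to the other solvent, going from the gas phase to a conductor-like polarizable continuum model of toluene at B3LYP-D3(BJ)/def2-SVP, in electronic energy, moves the barrier, counted from the reactant at its lowest located minimum, by 0.8 kcal/mol, which counts as about the same. Its second model completes the set: going from the gas phase to the SMD (solvation model based on density) continuum model of toluene at B3LYP-D3(BJ)/def2-SVP, in electronic energy, moves the barrier, counted from the reactant at its lowest located minimum, by 0.7 kcal/mol, which counts as about the same.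

Finally, where the step leads. The path ends with a reaction energy of -17.0 kcal/mol in electronic energy between the minima at the two ends of the path at B3LYP-D3(BJ)/def2-SVP in the gas phase. It also carries a reaction energy of -13.0 kcal/mol in electronic energy between the minima at the two ends of the path at ωB97M-V/def2-TZVP//B3LYP-D3(BJ)/def2-SVP in the gas phase.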